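Let us put the molecule on the board and read it as drawn: `O=[C:8]([OH:7])[CH2:4][C:1](=[O:5])C(F)(F)F`. C8 is the carboxyl carbon, with the hydroxyl oxygen O7 carrying H7, and C8 is bonded to the methylene carbon C4. C4 is bonded in turn to the ketone carbon C1, which holds O5 and the trifluoromethyl group. So the acidic hydrogen and the ketone oxygen belong to the same molecule, and the carboxyl group stands next to the methylene. On the other side of the arrow we write carbon dioxide, `O=[C:8]=[O:7]`, and the enol `[CH2:4]=[C:1]([OH:5])C(F)(F)F`. Two bonds break, C4-C8 and O7-H7, and one forms, O5-H7. C1-C4 and C8-O7 each rise to a double bond, and O5-C1 drops to a single bond.

From the structures one would expect a single concerted cyclic handover of H7 from O7 to O5 as C4-C8 breaks. The forecaster reasoned that the pull of the trifluoromethyl group would make O5 a poorer acceptor for the migrating proton. It also expected that group to stabilize the developing enol and to weaken C4-C8 by polarizing the methylene. The forecaster judged that these effects would roughly cancel in the transition state and leave the barrier near the generic value. The forecaster reasoned that losing carbon dioxide to give an enol would be close to thermoneutral in electronic terms. It expected the trifluoromethyl group to lower the enol penalty and to leave the step mildly downhill.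

Before we write any energy, we agree on a convention: unless something else is named, an energy here is an electronic energy at ωB97M-V/def2-TZVP on geometries from B3LYP-D3(BJ)/ma-def2-SVP (with p functions on hydrogen) in a conductor-like polarizable continuum model of water, and a barrier is counted from the reactant at its lowest located minimum; the geometries were optimised in that medium too. For the saddle point of this handover, the calculation finds a barrier in electronic energy above the reactant at its lowest located minimum at ωB97M-V/def2-TZVP//B3LYP-D3(BJ)/ma-def2-SVP (with p functions on hydrogen) in a conductor-like polarizable continuum model of water that comes to 30.5 kcal/mol. The blind forecast of 27.0 kcal/mol for the barrier in electronic energy above the reactant at its lowest located minimum at ωB97M-V/def2-TZVP//B3LYP-D3(BJ)/ma-def2-SVP (with p functions on hydrogen) in a conductor-like polarizable continuum model of water lies 3.5 kcal/mol under the calculated value.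

From where do we count the climb? A second starting point brings us a barrier in electronic energy above the minimum at the reactant end of the path at ωB97M-V/def2-TZVP//B3LYP-D3(BJ)/ma-def2-SVP (with p functions on hydrogen) in a conductor-like polarizable continuum model of water that comes to 30.5 kcal/mol.

Now we turn to the level of theory. On the geometries optimised at B3LYP-D3(BJ)/ma-def2-SVP (with p functions on hydrogen), the saddle point's and those of the minima on both sides, the barrier in electronic energy above the reactant at its lowest located minimum in a conductor-like polarizable continuum model of water comes to 27.3 kcal/mol at B3LYP-D3(BJ)/ma-def2-SVP (with p functions on hydrogen), 26.8 kcal/mol at PBE0-D3(BJ)/def2-TZVP, 29.7 kcal/mol at ωB97X-D/def2-TZVP and 30.5 kcal/mol at ωB97M-V/def2-TZVP.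

Last we weigh the two sides of the equation, and our board carries a reaction energy in electronic energy between the separate, relaxed molecules of the two sides at ωB97M-V/def2-TZVP//B3LYP-D3(BJ)/ma-def2-SVP (with p functions on hydrogen) in a conductor-like polarizable continuum model of water that comes to 1.8 kcal/mol. The blind forecast of -4.0 kcal/mol for the reaction energy in electronic energy between the separate, relaxed molecules of the two sides at ωB97M-V/def2-TZVP//B3LYP-D3(BJ)/ma-def2-SVP (with p functions on hydrogen) in a conductor-like polarizable continuum model of water lies 5.8 kcal/mol under the calculated value.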